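How high is the barrier of this step, when one saddle point seems to carry so many different numbers?

Let us begin with the drawing: `C/[CH:1]=[CH:4]/[CH:2]=[CH2:5].c1coc(C[CH:9]=[O:7])c1>>C[C@H:1]1[CH:4]=[CH:2][CH2:5][O:7][C@@H:9]1Cc1ccco1`. C1 carries a methyl group, while C5 is a bare methylene end. On the other molecule, C9 is the carbonyl carbon, double-bonded to O7, and it carries a methylene group that leads to a furan ring. Two bonds form, C1-C9 and C5-O7, and they close a six-membered ring. C1-C4, C2-C5 and C9-O7 each drop to a single bond, and C4-C2 rises to a double bond.

As drawn, from left to right, this step is a hetero-Diels-Alder reaction of a diene with a heterodienophile.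

Here is what one would expect from the structures alone. The forecaster reasoned that a carbonyl group was a poor partner without a Lewis acid or an electron-withdrawing group. The forecaster expected a barrier above that of an all-carbon cycloaddition because it judged the carbon-oxygen double bond strong. The forecaster reasoned that the step would run downhill, since two new sigma bonds would replace a carbon-oxygen pi bond and a carbon-carbon pi bond. It expected the energy released to stay short of a carbon-only cycloaddition, because the carbonyl pi bond would be strong.

Now we need a common footing. What follows is electronic energy at ωB97M-V/def2-TZVP on geometries from B3LYP-D3(BJ)/def2-SVP in the gas phase, with each barrier counted from the separated molecules, wherever nothing else is named. The calculation finds a 27.7 kcal/mol barrier at ωB97M-V/def2-TZVP//B3LYP-D3(BJ)/def2-SVP in the gas phase, in electronic energy, above the separated molecules. For the height of the saddle point, the blind forecast of 29.0 kcal/mol for the barrier in electronic energy above the separated molecules at ωB97M-V/def2-TZVP//B3LYP-D3(BJ)/def2-SVP in the gas phase was 1.3 kcal/mol too high, which counts as a hit.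

That is one kind of energy, and you asked about the others. Zero-point energy comes next, with a 30.0 kcal/mol barrier at ωB97M-V/def2-TZVP//B3LYP-D3(BJ)/def2-SVP in the gas phase, in electronic energy with zero-point energy, above the separated molecules. At the geometry's own level, going from electronic energy to electronic energy with zero-point energy at B3LYP-D3(BJ)/def2-SVP in the gas phase raises the barrier, counted from the separated molecules, by 2.3 kcal/mol. Enthalpy brings a 29.0 kcal/mol barrier at ωB97M-V/def2-TZVP//B3LYP-D3(BJ)/def2-SVP in the gas phase, in enthalpy, above the separated molecules. Then free energy gives a 43.3 kcal/mol barrier at ωB97M-V/def2-TZVP//B3LYP-D3(BJ)/def2-SVP in the gas phase, in free energy (harmonic, 1 atm), above the separated molecules. At the geometry's own level, going from electronic energy to free energy (harmonic, 1 atm) at B3LYP-D3(BJ)/def2-SVP in the gas phase raises the barrier, counted from the separated molecules, by 15.6 kcal/mol.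

The soft vibrations can be handled another way. Grimme's treatment gives each vibration an entropy between that of a harmonic oscillator and that of a free rotor, closer to the rotor the softer the vibration, and it leaves zero-point energy and enthalpy harmonic. This treatment gives a 44.0 kcal/mol barrier at ωB97M-V/def2-TZVP//B3LYP-D3(BJ)/def2-SVP in the gas phase, in free energy (low modes after Grimme, 1 atm), above the separated molecules. The other standard state gives a 41.4 kcal/mol barrier at ωB97M-V/def2-TZVP//B3LYP-D3(BJ)/def2-SVP in the gas phase, in free energy (harmonic, 1 M), above the separated molecules. With both changes in place, the saddle point has a 42.1 kcal/mol barrier at ωB97M-V/def2-TZVP//B3LYP-D3(BJ)/def2-SVP in the gas phase, in free energy (low modes after Grimme, 1 M), above the separated molecules.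

Next keep those geometries and change only the method. Level after level on the same structures (the saddle point and the minima on both sides, from B3LYP-D3(BJ)/def2-SVP), the barrier in electronic energy above the separated molecules in the gas phase reads 22.6 kcal/mol at B3LYP-D3(BJ)/def2-SVP, 24.1 kcal/mol at M06-2X/6-31G(d), 27.6 kcal/mol at ωB97X-D/6-311+G(d,p), 26.2 kcal/mol at ωB97X-D/def2-SVP and 27.7 kcal/mol at ωB97M-V/def2-TZVP. Measured against the geometry's own level, going from B3LYP-D3(BJ)/def2-SVP to M06-2X/6-31G(d)//B3LYP-D3(BJ)/def2-SVP, in electronic energy in the gas phase, raises the barrier, counted from the separated molecules, by 1.5 kcal/mol. Likewise, going from B3LYP-D3(BJ)/def2-SVP to ωB97X-D/def2-SVP//B3LYP-D3(BJ)/def2-SVP, in electronic energy in the gas phase, raises the barrier, counted from the separated molecules, by 3.6 kcal/mol. In the same way, going from B3LYP-D3(BJ)/def2-SVP to ωB97X-D/6-311+G(d,p)//B3LYP-D3(BJ)/def2-SVP, in electronic energy in the gas phase, raises the barrier, counted from the separated molecules, by 5.0 kcal/mol.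

Finally, let us see where the step leads. The path ends with a -23.4 kcal/mol reaction energy at ωB97M-V/def2-TZVP//B3LYP-D3(BJ)/def2-SVP in the gas phase, in electronic energy, between the minima at the two ends of the path. The geometry's own level has a -21.7 kcal/mol reaction energy at B3LYP-D3(BJ)/def2-SVP in the gas phase, in electronic energy, between the minima at the two ends of the path. The two free sides show a -27.5 kcal/mol reaction energy at ωB97M-V/def2-TZVP//B3LYP-D3(BJ)/def2-SVP in the gas phase, in electronic energy, between the separate, relaxed molecules of the two sides. The blind forecast of -24.0 kcal/mol for the reaction energy in electronic energy between the separate, relaxed molecules of the two sides at ωB97M-V/def2-TZVP//B3LYP-D3(BJ)/def2-SVP in the gas phase was 3.5 kcal/mol too high.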